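`C[C@H:9]1C[CH2:7][C:1]1=O`

Student: What happens, bond by bond, when this four-membered ketone contracts to a three-membered ring carrying an aldehyde group?

Tutor: Let us begin with what the drawing itself shows. C9 carries a methyl group and the hydrogen H9, and it is bonded to the carbonyl carbon C1. C1 carries the oxygen and is also joined to the ring methylene C7. A further methylene links C7 back to C9, and that closes the four-membered ring. The reaction as drawn is `C[C@H:9]1C[CH2:7][C:1]1=O>>C[C:9]1([CH:1]=O)C[CH2:7]1`. Compare the two sides: C7 leaves C1 and ends up on C9, while H9 leaves C9 and ends up on C1. The oxygen stays on C1 and the methyl group stays on C9. So C9-H9 breaks and C7-C1 breaks, while C1-H9 forms and C9-C7 forms.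

The forecaster reasoned that such a swap of a carbon group and a hydrogen would be intrinsically costly. The forecaster expected C9-H9 to change before C1-H9, with H9 leaving C9 before it was firmly bound to C1. It pictured a path in two stages, the first led by the shift of C7 and the second completing the transfer of H9. It judged that the transition state would be central since the bonds that break and form are of similar type and strength.

Now let us walk along the path. What follows is electronic energy at B3LYP-D3(BJ)/def2-SVP in the gas phase wherever nothing else is named, with each barrier counted from the minimum at the reactant end of the path, and by bond order is meant the Wiberg bond order in the IAO basis.

Look at H9 and its two partners, C9 and C1: at 4% of the stretch of the path in which the bonds change the electronic energy at B3LYP-D3(BJ)/def2-SVP in the gas phase is 28.8 kcal/mol above the minimum at the reactant end of the path, with C1-H9 at 1.58 Å (bond order 0.11), C9-C7 at 2.13 Å (0.02), C9-H9 at 1.19 Å (0.78), C7-C1 at 1.62 Å (0.91).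

Where does the transition state lie? The transition state lies at 28% of the stretch of the path in which the bonds change. Now look at C7, with its two partners C1 and C9: at 28% of the stretch of the path in which the bonds change the electronic energy at B3LYP-D3(BJ)/def2-SVP in the gas phase is 74.1 kcal/mol above the minimum at the reactant end of the path, with C1-H9 at 1.17 Å (bond order 0.69), C9-C7 at 2.13 Å (0.21), C9-H9 at 1.89 Å (0.15), C7-C1 at 1.75 Å (0.66). The blind forecast that the transition state would be central holds: judged by how far the bond changes have come at the transition state, 54% on average (under 40% early, over 60% late), the transition state is central; the per cent of the stretch says where it lies on the way, which is another measure.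

How high is this point? The calculation gives a barrier of 76.1 kcal/mol in electronic energy above the minimum at the reactant end of the path at ωB97M-V/def2-TZVP//B3LYP-D3(BJ)/def2-SVP in the gas phase. Beside it stands a barrier of 74.1 kcal/mol in electronic energy above the minimum at the reactant end of the path at B3LYP-D3(BJ)/def2-SVP in the gas phase. The blind forecast of 70.0 kcal/mol for the barrier in electronic energy above the minimum at the reactant end of the path at B3LYP-D3(BJ)/def2-SVP in the gas phase was 4.1 kcal/mol too low.

Do the bonds change together or one after the other? Along the path C7-C1 lags behind C1-H9, and along the path C9-C7 lags behind C9-H9. So the blind forecast that the shift of C7 would lead does not hold. Now take H9 on its own: C9-H9 reaches half of its change at 15% of the stretch of the path in which the bonds change, and C1-H9 reaches half of its change at 16% of that stretch. On that pair, the blind forecast that C9-H9 would change before C1-H9 along the path does not hold: along the path C9-H9 and C1-H9 change together. For the path as a whole, the forecast that the path would run in two stages does not hold: along the path the bonds change in one stage.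

Finally, the point at 28% of the stretch of the path in which the bonds change is not the path's end: its energy stands 69.1 kcal/mol above the minimum at the product end of the path. The step carries a reaction energy of 5.0 kcal/mol in electronic energy between the minima at the two ends of the path at B3LYP-D3(BJ)/def2-SVP in the gas phase.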